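`C1CC[CH:3]=[N+:9]([O-:6])C1.C[N:5]=[CH2:1]`

Two bonds have to be made in this step, C3-C1 and O6-N5, and no drawn bond has to break outright: `C1CC[CH:3]=[N+:9]([O-:6])C1.C[N:5]=[CH2:1]>>C[N:5]1[O:6][N:9]2CCCC[C@@H:3]2[CH2:1]1`. C3-N9 drops to a single bond, and C1-N5 drops to a single bond. The step drawn here, read from left to right, is a 1,3-dipolar cycloaddition of a nitrone to an imine. This way round is computed here as a rival to the other one; whether partners of these two kinds take it in an experiment is not said here.

The nitrone `C1CC[CH:3]=[N+:9]([O-:6])C1` is a six-membered ring with one nitrogen in it. In that ring N9 carries the formal positive charge and is joined to C3 by a double bond. O6 sits on N9 and carries the formal negative charge, and C3 bears one hydrogen. The three atoms C3, N9 and O6 form a chain, and its two ends are the atoms that take on new partners.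

The imine `C[N:5]=[CH2:1]` is an open chain: C1 is a methylene end, doubly bonded to N5, and N5 bears a methyl group. C3 and C1 are both carbons, so one new bond links carbon to carbon. The other, O6-N5, links oxygen to nitrogen, and O6 ends up bonded to two nitrogens, N9 and N5. A new ring closes through C3, C1, N5, O6 and N9.

In the product `C[N:5]1[O:6][N:9]2CCCC[C@@H:3]2[CH2:1]1` a five-membered ring shares an edge with the old six-membered ring. The methyl group and the remaining ring carbons are drawn alike on both sides.

The calculation follows the exo path. Throughout, energies are given in electronic energy at B3LYP-D3(BJ)/def2-SVP in the gas phase, unless something else is named, and a barrier is counted from the complex of the two partners, and the charges are IAO charges and the bond orders are of Wiberg's kind, in the IAO basis.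

How far apart do C3 and C1 stand, and how far O6 and N5? At 2% of the stretch of the path in which the bonds change the electronic energy at B3LYP-D3(BJ)/def2-SVP in the gas phase is 7.1 kcal/mol above the complex of the two partners, with C3-C1 at 2.64 Å (bond order 0.06), O6-N5 at 2.62 Å (0.04).

Where does the transition state lie? The transition state lies at 55% of the stretch of the path in which the bonds change.

How high is it? The calculation gives a barrier in electronic energy above the complex of the two partners at B3LYP-D3(BJ)/def2-SVP in the gas phase that comes to 21.4 kcal/mol. Beside it stands a barrier in electronic energy above the complex of the two partners at ωB97M-V/def2-TZVP//B3LYP-D3(BJ)/def2-SVP in the gas phase that comes to 24.8 kcal/mol.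

How far have the bond changes come at that point? Judged by how far the bond changes have come at the transition state, 47% on average (under 40% early, over 60% late), the transition state is central; the per cent of the stretch says where it lies on the way, which is another measure. The path runs in one stage.

How long are C3-C1 and O6-N5 beyond the top? At 98% of the stretch of the path in which the bonds change the electronic energy at B3LYP-D3(BJ)/def2-SVP in the gas phase is 11.3 kcal/mol above the complex of the two partners, with C3-C1 at 1.57 Å (bond order 0.93), O6-N5 at 1.66 Å (0.78). For the whole step the calculation finds a reaction energy of 9.5 kcal/mol in electronic energy between the minima at the two ends of the path at B3LYP-D3(BJ)/def2-SVP in the gas phase.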